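Student: How close can somebody come to the barrier and the transition state of this reaction with nothing but the structures to look at?

Tutor: Let us begin with what the forecaster could see, and what not. It had the two structures, the bonds that change, the level, the medium and the questions. It had no energy, no length and no charge from the calculation. Here is the reaction as drawn: `Clc1ccccc1[C:9]#[N+:2][O-:7].C[C:8]#[C:6]C>>C[c:8]1[c:9](-c2ccccc2Cl)[n:2][o:7][c:6]1C`. As drawn, from left to right, this step is a 1,3-dipolar cycloaddition of a nitrile oxide to an alkyne. Partner A is `[O-:7][N+:2]#[C:9]c1ccccc1Cl`, which bears N2, O7 and C9, and partner B is `C[C:8]#[C:6]C`, which bears C6 and C8.

Read the drawing slowly, atom by atom. In partner A, C9 is joined to N2 by a triple bond, and N2 carries O7. N2 has a formal positive charge and O7 a formal negative one. C9 also bears a benzene ring, with a chlorine on the ring carbon next to the point of attachment. In partner B, C6 and C8 are joined by a triple bond, and each carries one methyl group, so the two ends of that molecule are alike as drawn. In the product, C9 is bonded to C8 and O7 is bonded to C6, so C9, N2, O7, C6 and C8 make a ring of five atoms. Two bonds form: C9-C8 and O7-C6.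

Now follow the forecaster. The forecaster reasoned that both new bonds would form in the same transition state. The forecaster expected C9-C8 to be the shorter of the two there because carbon-carbon bonding should develop sooner and the oxygen end should trail. For the barrier, the forecaster reasoned that the two methyl groups would donate electrons. The forecaster thought that the alkyne would have no activating substituent to help. The forecaster assumed that the chlorine would add some twist near C9 and would do little to the electronics. The forecaster judged that bringing two partners together would put the free-energy barrier over the electronic one. For the look of the saddle point, the forecaster pictured new bonds still long and a dipole only moderately bent. The gain from the finished ring should come only late on the path. The forecaster concluded that the transition state would be early.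

With that in hand, turn to the calculation, and take the geometry of the saddle point. The optimised structure has C9-C8 measuring 2.24 Å at the transition state; the forecast of 2.22 Å for C9-C8 was 0.02 Å too short, which counts as a hit. At the oxygen end the same structure has O7-C6 measuring 2.33 Å. The forecast of 2.40 Å for O7-C6 was 0.07 Å too long, which counts as a hit. For scale, the finished ring has C9-C8 measuring 1.44 Å at the product end of the path and O7-C6 measuring 1.35 Å.

Lengths are one measure, and bond orders are another. For these and for the charges below, the charges are IAO charges and the bond orders are of Wiberg's kind, in the IAO basis, at B3LYP-D3(BJ)/def2-SVP. The two new contacts carry a C9-C8 bond order of 0.26 at the transition state and an O7-C6 bond order of 0.19. Within the partners themselves the computed values are an N2-O7 bond order of 1.41, a C9-N2 bond order of 2.08 and a C8-C6 bond order of 2.52.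

How far has each new bond come? C9-C8 stands at 21% of its change in bond order, and O7-C6 stands at 17% of its change in bond order. The two forming bonds have made 19% of their change in bond order on average; the blind forecast that the transition state would be early holds: the saddle point is early. Along the path the bonds change in one stage.

What about charge at that point? Partner B has given up 0.04 e of charge at the transition state, and partner A has taken up 0.04 e of charge at the transition state. Atom by atom, the calculation has C6 with a charge of -0.06 e at the reactant end of the path and C6 with a charge of 0.00 e at the transition state. The oxygen shows O7 with a charge of -0.36 e at the reactant end of the path and O7 with a charge of -0.32 e at the transition state. Of the two frontier pairings, the gap from the HOMO of partner A to the LUMO of partner B at B3LYP-D3(BJ)/def2-SVP, 8.1 eV, is larger than the gap from the HOMO of partner B to the LUMO of partner A at B3LYP-D3(BJ)/def2-SVP, 5.0 eV.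

What remains is the height of the climb. Unless something else is named, barriers are counted from the complex of the two partners and given in free energy (low modes after Grimme, 1 M), in the gas phase, at ωB97M-V/def2-TZVP//B3LYP-D3(BJ)/def2-SVP. Across the whole step the calculation has a reaction energy of -71.5 kcal/mol in free energy (low modes after Grimme, 1 M) between the minima at the two ends of the path at ωB97M-V/def2-TZVP//B3LYP-D3(BJ)/def2-SVP in the gas phase. With the saddle point and the minima on both sides kept as optimised at B3LYP-D3(BJ)/def2-SVP, the barrier in free energy (low modes after Grimme, 1 M) above the complex of the two partners in the gas phase comes to 21.4 kcal/mol at B3LYP-D3(BJ)/def2-SVP, 22.2 kcal/mol at B3LYP-D3(BJ)/def2-TZVP, 26.5 kcal/mol at M06-2X/def2-TZVP, 21.4 kcal/mol at PBE0-D3(BJ)/def2-SVP and 23.4 kcal/mol at ωB97M-V/def2-TZVP. The blind forecast of 22.0 kcal/mol for the barrier in free energy (low modes after Grimme, 1 M) above the complex of the two partners at ωB97M-V/def2-TZVP//B3LYP-D3(BJ)/def2-SVP in the gas phase was 1.4 kcal/mol too low, which counts as a hit.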